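`FC[C:1]#[CH:4].C[S:5][OH:7]`

The bond O7-H7 of `C[S:5][OH:7]` has to break, and two new bonds have to form at the carbon atoms C1 and C4 of the triple bond in `FC[C:1]#[CH:4]`: one from S5 to carbon and one from H7 to carbon. C1 carries the fluoromethyl group and C4 carries one hydrogen, so the two ends of the alkyne are distinct and the atoms can be delivered in two ways. On the sulfur at more substituted carbon path, C1-S5 and C4-H7 form, as drawn in `FC[C:1]#[CH:4].C[S:5][OH:7]>>C[S@:5]([C:1](CF)=[CH2:4])=[O:7]`, and the product is `[CH2:4]=[C:1](CF)[S@@:5](C)=[O:7]`. On the sulfur at less substituted carbon path, C4-S5 and C1-H7 form, as drawn in `FC[C:1]#[CH:4].C[S:5][OH:7]>>C[S@:5](/[CH:4]=[CH:1]/CF)=[O:7]`, and the product is `C[S@@:5](=[O:7])/[CH:4]=[CH:1]/CF`. S5 keeps its methyl group and O7 in both products, the S5-O7 single bond becomes a double bond, the carbon-carbon triple bond ends as a double bond, and all the changes on a path belong to the same step.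

Two questions are open. What do the changing bonds look like at each transition state? And how high is each barrier? Bond orders are Wiberg bond orders in the IAO basis, at B3LYP-D3(BJ)/def2-SVP.

Start with sulfur going to C1: the optimised structure has 1.44 Å for C4-H7 and 2.37 Å for C1-S5 and 1.17 Å for O7-H7 at the transition state of the sulfur at more substituted carbon path. How far have these bonds come? C1-S5 has covered 44% of the way to its product bond order. On the side of the moving hydrogen, C4-H7 has covered 38% of the way to its product bond order, and O7-H7 has covered 39% of the way to its product bond order.

Now sulfur goes to C4, and H7 goes to C1: here the saddle point has 1.57 Å for C1-H7 and 2.33 Å for C4-S5 and 1.09 Å for O7-H7 at the transition state of the sulfur at less substituted carbon path. The same question applies to this structure. C4-S5 has covered 48% of the way to its product bond order. On the side of the moving hydrogen, C1-H7 has covered 28% of the way to its product bond order, and O7-H7 has covered 29% of the way to its product bond order.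

Both paths start from the same two molecules, and the energies can now be set side by side. Unless something else is named, an energy here is an electronic energy at ωB97M-V/def2-TZVP on geometries from B3LYP-D3(BJ)/def2-SVP in the gas phase and a barrier is counted from the separated molecules. For the two barriers, the barrier in electronic energy above the separated molecules at ωB97M-V/def2-TZVP//B3LYP-D3(BJ)/def2-SVP in the gas phase on the sulfur at less substituted carbon path, 11.0 kcal/mol, and that on the sulfur at more substituted carbon path, 12.0 kcal/mol, are about the same. Stated as a gap, the barrier in electronic energy above the separated molecules at ωB97M-V/def2-TZVP//B3LYP-D3(BJ)/def2-SVP in the gas phase of the sulfur at more substituted carbon path and that of the sulfur at less substituted carbon path lie 1.0 kcal/mol apart, which counts as about the same. On the choice between them, the sulfur at less substituted carbon path and the sulfur at more substituted carbon path lie too close to name a winner.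

What of the two products? The reaction energy in electronic energy between the separate, relaxed molecules of the two sides at ωB97M-V/def2-TZVP//B3LYP-D3(BJ)/def2-SVP in the gas phase on the sulfur at less substituted carbon path, -34.2 kcal/mol, and that on the sulfur at more substituted carbon path, -33.2 kcal/mol, are about the same.

Where do the two transition states differ? The bond that breaks on both paths is the place to look. O7-H7 at the transition state of the sulfur at less substituted carbon path, 1.09 Å, is shorter than that bond at the transition state of the sulfur at more substituted carbon path, 1.17 Å. In terms of bond order, the share of its change in bond order that O7-H7 has made at the transition state of the sulfur at less substituted carbon path, 29%, is smaller than that at the transition state of the sulfur at more substituted carbon path, 39%.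

How do the two bonds at the moving hydrogen stand against each other? At the transition state of the sulfur at more substituted carbon path, O7-H7 and C4-H7 are about equally far along, and O7-H7 and C1-H7 are about equally far along at the transition state of the sulfur at less substituted carbon path. And the new bond to sulfur on the path through C4? At the transition state of the sulfur at less substituted carbon path, C1-H7 is less advanced than C4-S5, and at the transition state of the sulfur at less substituted carbon path, C4-S5 is further along than O7-H7.

Where does each saddle point sit along its own path? The transition state of the sulfur at less substituted carbon path is early, and the transition state of the sulfur at more substituted carbon path is central.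

The geometries come with barriers of their own: the barrier in electronic energy above the separated molecules at B3LYP-D3(BJ)/def2-SVP in the gas phase on the sulfur at less substituted carbon path, 5.8 kcal/mol, and that on the sulfur at more substituted carbon path, 6.2 kcal/mol, are about the same.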